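What do we have on the board? On the left we draw `[N-:2]=[N+:5]=[N:8]c1c(F)c(F)c(F)c(F)c1F`, an azide: three nitrogens in a chain, with N8 carrying the pentafluorophenyl ring, N5 in the middle and N2 at the free end. On the right stands `[CH2:7]=[C:3](C)C`, an alkene in which C3 carries two methyl groups and C7 carries two hydrogens. The two ends of the chain are different, and the two ends of the double bond are different too. That leaves us with a fork.

Along one branch, `Fc1c(F)c(F)c([N:8]=[N+:5]=[N-:2])c(F)c1F.C[C:3](C)=[CH2:7]>>C[C:3]1(C)[N:2]=[N:5][N:8](c2c(F)c(F)c(F)c(F)c2F)[CH2:7]1`, N8-C7 forms and N2-C3 forms. We call this the substituted carbon at terminal nitrogen path, and it ends in `CC1(C)CN(c2c(F)c(F)c(F)c(F)c2F)N=N1`. Along the other branch, `Fc1c(F)c(F)c([N:8]=[N+:5]=[N-:2])c(F)c1F.C[C:3](C)=[CH2:7]>>C[C:3]1(C)[N:8](c2c(F)c(F)c(F)c(F)c2F)[N:5]=[N:2][CH2:7]1`, N8-C3 forms and N2-C7 forms. This is the substituted carbon at substituted nitrogen path, with `C[C:3]1(C)[CH2:7][N:2]=[N:5][N:8]1c1c(F)c(F)c(F)c(F)c1F` at its end. Either way a five-membered ring closes, holding C3, C7 and all three nitrogens. C3 is bonded to N8 in one product, and C7 is bonded to N8 in the other.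

Before any number, what would one expect from these structures? The forecaster reasoned that the fluorinated ring would lower the empty orbital of the azide. It reasoned that the two methyl groups would raise the filled orbital of the alkene. The main contact should then be between that filled orbital and that empty one. The forecaster expected that the filled orbital would be larger on C7 and that the empty orbital would have its largest lobe on N2. The forecaster thought that C7 should therefore meet N2, leaving C3 to meet N8. Positive character would then collect on C3, where the methyl groups could carry it. The rival pairing would mismatch the lobes and would build positive character on C7. Each of these effects should push the same way. The forecaster judged that the substituted carbon at substituted nitrogen path would have the lower barrier, and that the gap would be clear.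

The level is ωB97M-V/def2-TZVP//B3LYP-D3(BJ)/def2-SVP in the gas phase and the energies are given in electronic energy, unless something else is named; a barrier is counted from the separated molecules. Take the order of the two barriers: the blind forecast that the substituted carbon at substituted nitrogen path would have the lower barrier holds: the barrier in electronic energy above the separated molecules at ωB97M-V/def2-TZVP//B3LYP-D3(BJ)/def2-SVP in the gas phase on the substituted carbon at terminal nitrogen path, 19.2 kcal/mol, is higher than that on the substituted carbon at substituted nitrogen path, 17.5 kcal/mol. The blind forecast of 4.0 kcal/mol for the gap by which the substituted carbon at substituted nitrogen path would lie below the other, both barriers taken in electronic energy above the separated molecules at ωB97M-V/def2-TZVP//B3LYP-D3(BJ)/def2-SVP in the gas phase, came out 2.3 kcal/mol too large.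

Now we go to the saddle points themselves. A word on terms first: the bond orders are of Wiberg's kind, in the IAO basis and the charges are IAO charges, at B3LYP-D3(BJ)/def2-SVP. Each saddle point has the reacting atoms in a ring of five atoms. The transition state is early in both paths. Two bonds form on each path, and we read their distances one path at a time. N8-C7 at the transition state of the substituted carbon at terminal nitrogen path, 2.18 Å, is longer than N2-C3, 2.13 Å. Turning to the other pair, N2-C7 at the transition state of the substituted carbon at substituted nitrogen path, 2.02 Å, is shorter than N8-C3, 2.28 Å. In the same structure, at the transition state of the substituted carbon at substituted nitrogen path, N2-C7 is further along than N8-C3.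

Back to the two saddle points on one energy scale. As computed, the barrier in electronic energy above the separated molecules at ωB97M-V/def2-TZVP//B3LYP-D3(BJ)/def2-SVP in the gas phase of the substituted carbon at terminal nitrogen path lies 1.7 kcal/mol above that of the substituted carbon at substituted nitrogen path. The substituted carbon at substituted nitrogen path is favoured over the substituted carbon at terminal nitrogen path, of the paths computed.

Next come the charges at the two saddle points, with N8 as the atom to watch. The charge on N8 at the transition state of the substituted carbon at substituted nitrogen path, -0.22 e, is more negative than that at the transition state of the substituted carbon at terminal nitrogen path, -0.18 e. Does the charge on N8 at the transition state go along with the barrier here? In this pair the lower barrier in electronic energy above the separated molecules at ωB97M-V/def2-TZVP//B3LYP-D3(BJ)/def2-SVP in the gas phase goes with the more negative charge on N8 at the transition state.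

Now the two products. The reaction energy in electronic energy between the separate, relaxed molecules of the two sides at ωB97M-V/def2-TZVP//B3LYP-D3(BJ)/def2-SVP in the gas phase on the substituted carbon at substituted nitrogen path, -32.2 kcal/mol, and that on the substituted carbon at terminal nitrogen path, -31.6 kcal/mol, are about the same. Last on the board come the barriers at the level of the geometries: the barrier in electronic energy above the separated molecules at B3LYP-D3(BJ)/def2-SVP in the gas phase on the substituted carbon at terminal nitrogen path, 12.8 kcal/mol, is higher than that on the substituted carbon at substituted nitrogen path, 10.6 kcal/mol.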